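Notes on this one, groups on the reacting atoms, read off `COC/[C:6](=[N:7]\C)[O:4][c:2]1ccccc1>>COC[C:6]([N:7](C)[c:2]1ccccc1)=[O:4]`. C6 carries a methoxymethyl group, joined through its methylene carbon, and has two further partners: O4 by a single bond and N7 by a double bond. N7 has one substituent of its own, a methyl group. O4 links C6 to C2, and C2 is the ring carbon of a phenyl ring with no other substituent: six carbons, five of them bearing hydrogen. That phenyl ring is the one ring in the reactant, and C6 is the one carbon bonded to both O4 and N7. None of C2, O4, C6 or N7 bears a hydrogen. The phenyl ring moves from oxygen to nitrogen within the one molecule, in a single step: C2-N7 forms and C2-O4 breaks. In the same step O4-C6 rises to a double bond and C6-N7 drops to a single bond. The product is a tertiary amide: O4 is now a carbonyl oxygen with C6 as its one neighbour, and N7 bears the phenyl ring through C2 beside its methyl group.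

Of this reaction's class 54 reactions are computed by us and summarised on a card (the numbers of one class's reactions, counted together); each is, as drawn, a Chapman rearrangement; they all start from an imidate with an aromatic ring on its oxygen and a carbon group on its nitrogen. At ωB97M-V/def2-TZVP//B3LYP-D3(BJ)/def2-SVP in the gas phase, all energies are electronic; a barrier counts from the minimum at the reactant end of the path. The card's barriers have a median of 44.4 kcal/mol; eight of ten lie between 39.5 kcal/mol and 46.8 kcal/mol. As an estimate for a member left out, the median of the others has a mean absolute error of 2.8 kcal/mol; for 39% of the members it lies within two kcal/mol. This reaction's own estimate, made without it, is 44.4 kcal/mol. This reaction's calculated barrier is 41.3 kcal/mol. Among the card's barriers this one lies inside the span that holds eight of ten. At 3.1 kcal/mol too high, the estimate's miss is about as large as the card's mean error of 2.8 kcal/mol. At the saddle point, for C2-N7 the card's middle eight tenths run from 1.80 Å to 1.93 Å, the card's estimate is 1.89 Å, the calculated length 1.85 Å; for C2-O4 the card's middle eight tenths run from 1.68 Å to 1.82 Å, the card's estimate is 1.78 Å, the calculated length 1.72 Å.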